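The groups on and next to the reacting atoms can be read off the reaction as drawn, `O=c1o[cH:7][c:6](C(F)(F)F)[cH:3][cH:2]1.O=[N+]([O-])c1ccc([C:1]#[CH:8])cc1>>O=C1O[C@H:7]2[C:6](C(F)(F)F)=[CH:3][C@@H:2]1[C:1](c1ccc([N+](=O)[O-])cc1)=[CH:8]2`. The step drawn here, read from left to right, is a Diels-Alder reaction of a 2-pyrone with an alkyne. In the pyrone `O=c1[cH:2][cH:3][c:6](C(F)(F)F)[cH:7]o1`, a six-membered ring, C7 is bonded to the ring oxygen and carries one hydrogen, while C2 is bonded to the carbonyl carbon of the ring and also carries one hydrogen. C6, the neighbour of C7, bears the trifluoromethyl group, and C3, the neighbour of C2, bears a hydrogen. With alternating bonds drawn in the ring, C2-C3 and C6-C7 are double bonds and C3-C6 is the single bond between them. In the alkyne `[CH:8]#[C:1]c1ccc([N+](=O)[O-])cc1`, C1 bears a phenyl ring with a nitro group para to the triple bond, and C8 is the terminal carbon with its hydrogen. Two bonds form: C2-C1 joins the ring carbon beside the carbonyl group to the aryl-bearing alkyne carbon, and C7-C8 joins the ring carbon beside the ring oxygen to the terminal alkyne carbon. C2-C3 drops to a single bond, C6-C7 drops to a single bond, and C3-C6 rises to a double bond. C1-C8 changes from a triple bond to a double bond. In the product `O=C1O[C@@H:7]2[CH:8]=[C:1](c3ccc([N+](=O)[O-])cc3)[C@H:2]1[CH:3]=[C:6]2C(F)(F)F`, C2 and C7 are bridgehead carbons linked by three bridges of two atoms each: the carbonyl carbon with the ring oxygen, C3 with C6, and C1 with C8. As its zero a barrier has the separated molecules; all barriers rest on electronic energies from B3LYP-D3(BJ)/def2-SVP; a solvent model enters by single points alone, on the geometries optimised in the gas phase. This step has a barrier of 15.9 kcal/mol in the gas phase and one of 16.4 kcal/mol in a conductor-like polarizable continuum model of acetonitrile, a shift of +0.5 kcal/mol with the change of medium. In the class as counted, 389 steps, the median of the shifts is +1.3 kcal/mol, and +0.4 kcal/mol to +2.2 kcal/mol is the span of eight in ten; this step belongs to those counted and lies within that span. Where a further step of this class comes in, the barrier in the conductor-like model of acetonitrile is estimated as the one in the gas phase plus 1.3 kcal/mol, plus or minus 0.9 kcal/mol, the span's greatest distance from the median; the margin is on the shift alone, not on how true the continuum model is; with 0.9 kcal/mol of margin on 1.3 kcal/mol, eight cases of ten share the sign of the shift, while its size runs from +0.4 kcal/mol to +2.2 kcal/mol. For the step at hand, 15.9 kcal/mol plus 1.3 kcal/mol gives 17.2 kcal/mol, beside 16.4 kcal/mol computed in the conductor-like model of acetonitrile, and that leaves 0.8 kcal/mol, inside the margin; the barrier in the gas phase, left as it is, lies 0.5 kcal/mol from the value computed in the conductor-like model of acetonitrile: nearer than the rule's estimate.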